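The azide `COC(=O)C[N:9]=[N+:6]=[N-:2]` is a chain of three nitrogen atoms. N9, at the inner end, carries a methylene group, and that methylene group is joined to the carbonyl carbon of the methyl ester group. N6 stands in the middle with a formal positive charge, and N2, at the outer end, bears a formal negative charge and has no other neighbour. The alkyne `FC(F)(F)C[C:8]#[CH:7]` has a carbon-carbon triple bond between C7 and C8. C7 is the terminal carbon and bears one hydrogen, while C8 bears a methylene group that is joined to the trifluoromethyl group. The ester and the trifluoromethyl group each stand one methylene group away from the reacting atoms. Drawn as the product, `COC(=O)C[n:9]1[n:6][n:2][c:8](CC(F)(F)F)[cH:7]1` holds two new bonds. The new bond N9-C7 joins the nitrogen on the methylene group to the carbon with the hydrogen, and the new bond N2-C8 joins the outer nitrogen to the carbon with the methylene group. The ring of the drawn product has five members, three of them nitrogen and two of them carbon. As drawn, from left to right, this step is a 1,3-dipolar cycloaddition of an azide to an alkyne. The drawing fixes which atoms join; it leaves the energies and the course of the two new bonds open.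

Unless the sentence names something else, read every energy as electronic energy at B3LYP-D3(BJ)/def2-SVP in the gas phase and every barrier as measured from the complex of the two partners. By bond order is meant the Wiberg bond order in the IAO basis. The distances to look at are N9-C7 and N2-C8. In the calculation, the point at 3% of the stretch of the path in which the bonds change has an electronic energy at B3LYP-D3(BJ)/def2-SVP in the gas phase of 16.9 kcal/mol above the complex of the two partners, with 2.44 Å for N9-C7 (bond order 0.08), 2.53 Å for N2-C8 (0.07). Where does the transition state lie in the stretch in which the bonds change? The transition state comes at 30% of the stretch of the path in which the bonds change. There the path has a 22.2 kcal/mol barrier at B3LYP-D3(BJ)/def2-SVP in the gas phase, in electronic energy, above the complex of the two partners. Beside it stands a 24.2 kcal/mol barrier at ωB97M-V/def2-TZVP//B3LYP-D3(BJ)/def2-SVP in the gas phase, in electronic energy, above the complex of the two partners. How far have N9-C7 and N2-C8 come at that point? At the transition state the two forming bonds stand, on average, at 22% of their change in bond order; under 40% counts as early and over 60% as late, so it is early; the per cent of the stretch measures something else, the place on the way. Does either of the two bonds stand further on there? N9-C7 and N2-C8 are about equally far along at the transition state. Do the two bonds change together along the path, or one after the other? Along the path N9-C7 and N2-C8 change together. The path has a single stage. Where along the stretch does each bond reach the middle of its change? N9-C7 is half changed at 55% of the stretch of the path in which the bonds change, and N2-C8 is half changed at 55% of that stretch.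

Once more the atoms to look at are N9 and C7, and N2 and C8. Then, the point at 76% of the stretch of the path in which the bonds change has an electronic energy at B3LYP-D3(BJ)/def2-SVP in the gas phase of 16.3 kcal/mol below the complex of the two partners, with 1.68 Å for N9-C7 (bond order 0.93), 1.65 Å for N2-C8 (0.96). From the point at 76% of that stretch the energy has 51.8 kcal/mol yet to fall to the minimum at the product end of the path. The step has a reaction energy of -68.1 kcal/mol at B3LYP-D3(BJ)/def2-SVP in the gas phase, in electronic energy, between the minima at the two ends of the path.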